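`N#C[C:4]#[N+:7][N-:8]c1ccccc1.[CH2:3]=[O:2]`

A cyano group sits on C4 and a phenyl ring on N8 of the nitrile imine `N#C[C:4]#[N+:7][N-:8]c1ccccc1`, and two hydrogens sit on C3 of formaldehyde, `[CH2:3]=[O:2]`, whose O2 carries no substituent. The whole step as drawn is `N#C[C:4]#[N+:7][N-:8]c1ccccc1.[CH2:3]=[O:2]>>N#C[C:4]1=[N:7][N:8](c2ccccc2)[CH2:3][O:2]1`. As drawn, from left to right, this step is a 1,3-dipolar cycloaddition of a nitrile imine to a carbonyl group.

The left side holds two separate molecules. In the nitrile imine, the chain runs from the cyano carbon through C4 and N7 to N8; C4 and N7 share a triple bond, N7 carries a formal plus charge and N8 a formal minus charge. In formaldehyde, C3 and O2 share a double bond and neither atom carries a charge. The right side holds one molecule, neutral at every atom as drawn: a five-membered ring of C4, N7, N8, C3 and O2. Two bonds are new there. C4-O2 joins the carbon that bears the cyano group to the oxygen of formaldehyde, and N8-C3 joins the nitrogen that bears the phenyl ring to the carbon of formaldehyde. O2-C3 drops to a single bond, and C4-N7 is a double bond on the product side. No pair of atoms bonded on the left comes apart on the right.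

Reaction energies are differences between the separate, relaxed molecules of the two sides; all energies are electronic energies in the gas phase; both levels are run on one set of geometries, from B3LYP-D3(BJ)/def2-SVP. From M06-2X/def2-TZVP to ωB97M-V/def2-TZVP this step's reaction energy goes from -57.2 kcal/mol to -60.5 kcal/mol; that is a shift of -3.3 kcal/mol. For this class (80 counted steps), the same change of level shifts the reaction energy by -2.0 kcal/mol in the median, by -3.3 kcal/mol to -1.4 kcal/mol in eight of ten; this step is not among those counted; it lies at the lower end of that span. As to a further step of the class, the estimate of the reaction energy at ωB97M-V/def2-TZVP is the value at M06-2X/def2-TZVP less 2.0 kcal/mol, usually to within 1.3 kcal/mol (how far that span reaches from its median); what the margin covers is the shift's spread among the counted steps, not the error of either level; 1.3 kcal/mol of margin on a median of 2.0 kcal/mol is more than half: what carries to a further step is the direction of the shift more than its size. On this step: -57.2 kcal/mol less 2.0 kcal/mol gives -59.2 kcal/mol, against -60.5 kcal/mol at ωB97M-V/def2-TZVP, a gap of 1.3 kcal/mol, inside the margin; taken over unchanged, the value at M06-2X/def2-TZVP would lie 3.3 kcal/mol from the one at ωB97M-V/def2-TZVP.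

How often such an estimate holds was counted on some computed cases of the class; for further cases it may hold less often.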